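For the step `C/[CH:1]=[CH:4]\[CH:3]=[CH2:2].C/[N:5]=[CH:6]/c1ccncc1>>C[C@H:1]1[CH:4]=[CH:3][CH2:2][N:5](C)[C@H:6]1c1ccncc1`, how high is the barrier at each level of theory, and what does each change of level do to it?

C1-C6 and C2-N5 must form, joining the two molecules at both ends. C6-N5 drops to a single bond, as do C1-C4 and C3-C2, while C4-C3 rises to a double bond; in the drawn structures no bond breaks outright. C1 keeps its methyl group, C6 its pyridine ring and N5 its methyl group, and the product carries a ring of six atoms: C1, C4, C3, C2, N5 and C6. The step drawn here, read from left to right, is a hetero-Diels-Alder reaction of a diene with a heterodienophile. At the saddle point the reacting atoms form a ring of six atoms, and the shape is exo. That saddle point and the minima on both sides were optimised at B3LYP-D3(BJ)/def2-SVP; each other level in this answer is a single point on those structures.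

What does each of the other levels do to the barrier, and how high is the barrier at each? Unless the sentence names something else, read every energy as electronic energy at B3LYP-D3(BJ)/def2-SVP in the gas phase and every barrier as measured from the separated molecules. Start with a change of basis set alone: in electronic energy in the gas phase, the change from B3LYP-D3(BJ)/def2-SVP to B3LYP-D3(BJ)/6-31G(d)//B3LYP-D3(BJ)/def2-SVP moves the barrier, counted from the separated molecules, by 0.6 kcal/mol: the two values count as about the same. A second change of basis set, again within one functional, comes next: in electronic energy in the gas phase, the change from B3LYP-D3(BJ)/def2-SVP to B3LYP-D3(BJ)/def2-TZVP//B3LYP-D3(BJ)/def2-SVP raises the barrier, counted from the separated molecules, by 4.1 kcal/mol. The remaining levels differ in functional and basis set both. For the first of them, in electronic energy in the gas phase, the change from B3LYP-D3(BJ)/def2-SVP to PBE0-D3(BJ)/def2-TZVP//B3LYP-D3(BJ)/def2-SVP raises the barrier, counted from the separated molecules, by 1.4 kcal/mol. For the second, in electronic energy in the gas phase, the change from B3LYP-D3(BJ)/def2-SVP to ωB97M-V/def2-TZVP//B3LYP-D3(BJ)/def2-SVP raises the barrier, counted from the separated molecules, by 8.9 kcal/mol. For the third, in electronic energy in the gas phase, the change from B3LYP-D3(BJ)/def2-SVP to ωB97X-D/6-311+G(d,p)//B3LYP-D3(BJ)/def2-SVP raises the barrier, counted from the separated molecules, by 6.2 kcal/mol.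

That leaves the barriers themselves, taken in the same order of levels. Keeping the structures of the saddle point and of the minima on both sides as B3LYP-D3(BJ)/def2-SVP gave them, the barrier in electronic energy above the separated molecules in the gas phase is 19.8 kcal/mol at B3LYP-D3(BJ)/def2-SVP, 20.4 kcal/mol at B3LYP-D3(BJ)/6-31G(d), 23.9 kcal/mol at B3LYP-D3(BJ)/def2-TZVP, 21.2 kcal/mol at PBE0-D3(BJ)/def2-TZVP, 28.7 kcal/mol at ωB97M-V/def2-TZVP and 26.0 kcal/mol at ωB97X-D/6-311+G(d,p).

Now the reaction energies, in the same order. For the step as drawn, the calculation gives a -28.6 kcal/mol reaction energy between the separate, relaxed molecules of the two sides, in electronic energy at B3LYP-D3(BJ)/def2-SVP in the gas phase. With the second basis set the same step carries a -27.7 kcal/mol reaction energy between the separate, relaxed molecules of the two sides, in electronic energy at B3LYP-D3(BJ)/6-31G(d)//B3LYP-D3(BJ)/def2-SVP in the gas phase, and with the third a -21.1 kcal/mol reaction energy between the separate, relaxed molecules of the two sides, in electronic energy at B3LYP-D3(BJ)/def2-TZVP//B3LYP-D3(BJ)/def2-SVP in the gas phase. Then come a -32.3 kcal/mol reaction energy between the separate, relaxed molecules of the two sides, in electronic energy at PBE0-D3(BJ)/def2-TZVP//B3LYP-D3(BJ)/def2-SVP in the gas phase and a -31.1 kcal/mol reaction energy between the separate, relaxed molecules of the two sides, in electronic energy at ωB97M-V/def2-TZVP//B3LYP-D3(BJ)/def2-SVP in the gas phase. Closing the series stands a -31.8 kcal/mol reaction energy between the separate, relaxed molecules of the two sides, in electronic energy at ωB97X-D/6-311+G(d,p)//B3LYP-D3(BJ)/def2-SVP in the gas phase.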